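`C1N(CCN(c2c([c:8](nc(NC)n2)[Cl:2])OC)C1)C.C[S-:5]`

Both reactions begin with one and the same substrate, `C1CN(CCN1C)c1c(OC)[c:8](nc(NC)n1)[Cl:2]`. Its ring carries a methylamino group, a methoxy group and a methylpiperazine group, and C8 of that ring bears Cl2. The bonds that change are the same in both reactions as well: C8-S5 forms and C8-Cl2 breaks, as drawn for the methanethiolate in `C1N(CCN(c2c([c:8](nc(NC)n2)[Cl:2])OC)C1)C.C[S-:5]>>n1c(NC)nc(N2CCN(C)CC2)c([c:8]1[S:5]C)OC.[Cl-:2]`. Each step is an attack by an anion on an aromatic carbon that bears a halogen.

What differs is the sulfur partner. One reaction uses the methanethiolate, `C[S-:5]`, and the other the thiophenolate, `c1(ccccc1)[S-:5]`. Each partner has its formal negative charge on S5. A methyl group stands on S5 in the methanethiolate, a phenyl ring in the thiophenolate. Of the reacting atoms, S5 is the one that belongs to the change, while C8 and Cl2 belong to the substrate.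

A sceptic has three things to ask. Does this swap at S5 alter the barrier, and by how much? What do the two saddle points look like around C8? How does the energy change of the whole step compare between the two partners?

Energies have to be pinned down before anything can be compared. Counting starts at the two partners' complex, in gas-phase electronic energy, unless said otherwise. OrbMol v2 (a neural network potential) produced both geometries and energies.

On the barrier, going from the thiophenolate member to the methanethiolate member lowers the barrier by 9.5 kcal/mol, from 23.6 kcal/mol to 14.1 kcal/mol. One initial conformer underlies the barrier.

A pair of barriers leaves the geometry open. How close do S5 and C8 stand at each saddle point? In the calculation, C8-S5 at the transition state of the thiophenolate member, 2.07 Å, is shorter than that bond at the transition state of the methanethiolate member, 2.55 Å.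

And what of the other bond at C8, the one to Cl2? For the breaking bond, C8-Cl2 at the transition state of the thiophenolate member, 1.87 Å, is longer than that bond at the transition state of the methanethiolate member, 1.77 Å.

These lengths describe the saddle points alone, and the third question is open. For the step as a whole, the reaction energy from start to end of the path, with the products still together as one complex for the thiophenolate member, -13.1 kcal/mol, is higher than that for the methanethiolate member, -32.7 kcal/mol. The potential imitates ωB97M-V in def2-TZVPD. To agree with DFT on steps of this kind, the energy of the saddle point was lowered by three tenths of a kcal/mol.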